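`N#Cc1cccc([C:8](c2cccc(C#N)c2)=[O+:4][O-:9])c1.[OH2:6]`

Let us go through this case together. Start with what you can read off the drawing. C8 carries two benzene rings, and each ring bears a cyano group, meta to C8. C8 also has a double bond to O4. O4 carries the positive formal charge, and its neighbour O9 carries the negative one. Keep the two oxygens apart: O4 is the one bonded to C8, and O9 is the terminal one. The other molecule is water, with O6 and H6 as its reacting atoms. Here is the reaction as drawn: `N#Cc1cccc([C:8](c2cccc(C#N)c2)=[O+:4][O-:9])c1.[OH2:6]>>N#Cc1cccc([C:8](c2cccc(C#N)c2)([O:4][OH:9])[OH:6])c1`. As drawn, from left to right, this step is a gas-phase addition of the O-H bond of a single water or alcohol molecule across a carbonyl oxide.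

Now compare the two sides. C8-O6 forms, O9-H6 forms, and O6-H6 breaks. C8-O4 drops to a single bond. On the right, C8 holds the two rings, O4 and O6, while the former H6 is bonded to O9, and O4 and O9 carry no formal charge. The two rings and their cyano groups are drawn the same on both sides. So two bonds form and one breaks. The drawing stops there, and the rest you ask of the path, one question at a time.

Two conventions before any number. Energies are given in electronic energy at B3LYP-D3(BJ)/def2-SVP in the gas phase, unless something else is named, and a barrier is counted from the complex of the two partners. Also, by bond order is meant the Wiberg bond order in the IAO basis.

Now follow the path from the reactant end. Keep your eye on C8-O6, O9-H6 and O6-H6: 26% into the stretch of the path in which the bonds change, the electronic energy at B3LYP-D3(BJ)/def2-SVP in the gas phase stands at 7.2 kcal/mol above the complex of the two partners; C8-O6 is 2.13 Å long (bond order 0.21), O9-H6 is 1.54 Å long (0.21), O6-H6 is 1.03 Å long (0.67).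

Where does the transition state lie? The transition state lies at 36% of the stretch of the path in which the bonds change. How far have the bond changes come there? Judged by how far the bond changes have come at the transition state, 32% on average (under 40% early, over 60% late), the transition state is early; the per cent of the stretch says where it lies on the way, which is another measure. And of the two bonds at H6, which has come further? At the transition state, O9-H6 and O6-H6 are about equally far along. How high does the transition state stand? The calculation gives an 8.4 kcal/mol barrier in electronic energy above the complex of the two partners at B3LYP-D3(BJ)/def2-SVP in the gas phase. Right beside it stands an 8.4 kcal/mol barrier in electronic energy above the complex of the two partners at ωB97M-V/def2-TZVP//B3LYP-D3(BJ)/def2-SVP in the gas phase.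

Now look at H6 once more. Do O9-H6 and O6-H6 change together, or one after the other? Along the path O9-H6 and O6-H6 change together. At which point of the stretch does each reach the middle of its change? O9-H6 reaches half of its change at 42% of the stretch of the path in which the bonds change, and O6-H6 reaches half of its change at 42% of that stretch. The path has a single stage.

Go on along the path and look again at C8-O6, O9-H6 and O6-H6: 50% into the stretch of the path in which the bonds change, the electronic energy at B3LYP-D3(BJ)/def2-SVP in the gas phase stands at 1.4 kcal/mol above the complex of the two partners; C8-O6 is 1.92 Å long (bond order 0.57), O9-H6 is 1.03 Å long (0.64), O6-H6 is 1.46 Å long (0.23). Note that the point at 50% of that stretch is not the path's end: its energy stands 31.0 kcal/mol above the minimum at the product end of the path. The step has a reaction energy of -29.6 kcal/mol in electronic energy between the minima at the two ends of the path at B3LYP-D3(BJ)/def2-SVP in the gas phase.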